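The four-membered ring of `COC(OC)[C@H:8]1[C:5](OC)=[C:3](OC)[C:6]1=O` is made of four carbons. C6 bears the carbonyl oxygen. C8, its neighbour, is the saturated ring carbon, with one hydrogen and a dimethoxymethyl group. C3 and C5 are the two carbons of the ring double bond, and each carries one methoxy group. C3 is attached to C6 and C5 to C8, so every ring carbon bears a group of its own.

The step as drawn is `COC(OC)[C@H:8]1[C:5](OC)=[C:3](OC)[C:6]1=O>>COC(OC)/[CH:8]=[C:5](\OC)[C:3](OC)=[C:6]=O`. The step drawn here, read from left to right, is an electrocyclic ring opening of a cyclobutenone to a vinylketene. One bond breaks, C6-C8. In the drawing C5-C8 rises to a double bond, C3-C6 rises to a double bond, and C3-C5 drops to a single bond. In the open chain C8 still bears the dimethoxymethyl group and C6 still bears its oxygen, now as the ketene carbon.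

The forecaster reasoned that the methoxy group on C3 would place lone-pair density on the ketene alpha carbon and stabilise the developing ketene, but this premise is mistaken: an alkoxy group on that carbon destabilises a ketene. The methoxy group on C5 should be roughly neutral. The dimethoxymethyl group on C8 should turn outward in the easier sense of rotation. The forecaster expected a barrier somewhat below that of the unsubstituted cyclobutenone. The forecaster reasoned that the pi reorganisation would run in concert with the breaking of C6-C8, so the path should have a single transition state and one stage. The forecaster assumed a reaction close to thermoneutral, and it concluded that the transition state should sit centrally with the ring partway open.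

The reaction can now be followed from the reactant end. The level is B3LYP-D3(BJ)/def2-SVP in the gas phase and the energies are given in electronic energy, unless something else is named; a barrier is counted from the minimum at the reactant end of the path. Charges are IAO charges and bond orders are Wiberg bond orders in the IAO basis. The bond to watch is C6-C8, the ring bond that breaks. 2% into the stretch of the path in which the bonds change, the electronic energy at B3LYP-D3(BJ)/def2-SVP in the gas phase stands at 10.7 kcal/mol above the minimum at the reactant end of the path; C6-C8 is 1.64 Å long (bond order 0.85).

Where does the transition state lie? The transition state comes at 57% of the stretch of the path in which the bonds change. The blind forecast that the transition state would be central does not hold: judged by how far the bond changes have come, the transition state is late. C6-C8 reaches half of its change at 50% of the stretch of the path in which the bonds change.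

How high does the path climb? The calculation gives a barrier of 25.8 kcal/mol in electronic energy above the minimum at the reactant end of the path at B3LYP-D3(BJ)/def2-SVP in the gas phase. A second level on the same geometries gives a barrier of 29.2 kcal/mol in electronic energy above the minimum at the reactant end of the path at ωB97M-V/def2-TZVP//B3LYP-D3(BJ)/def2-SVP in the gas phase. On the height of the climb, the blind forecast of 27.0 kcal/mol for the barrier in electronic energy above the minimum at the reactant end of the path at B3LYP-D3(BJ)/def2-SVP in the gas phase came out 1.2 kcal/mol too high, which counts as a hit. The blind forecast that the path would run in one stage holds: along the path the bonds change in one stage.

Past the saddle point, the pair to look at is still C6 and C8. 75% into the stretch of the path in which the bonds change, the electronic energy at B3LYP-D3(BJ)/def2-SVP in the gas phase stands at 23.4 kcal/mol above the minimum at the reactant end of the path; C6-C8 is 2.54 Å long (bond order 0.14). At 75% of that stretch the path is not yet at its end: the energy there lies 5.5 kcal/mol above the minimum at the product end of the path. Overall, the calculation finds a reaction energy in electronic energy between the minima at the two ends of the path at B3LYP-D3(BJ)/def2-SVP in the gas phase that comes to 17.9 kcal/mol. At this level the reaction is further uphill than the nearly thermoneutral one that the forecaster assumed.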